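Start with the two molecules as drawn. The diene `C[C:5]1=[CH:2][CH:1]=[CH:9]C1` is a five-membered ring with two double bonds, and its methyl group sits on C5, one end of the diene; the other end, C9, carries only a hydrogen and lies next to the ring's methylene group. The partner `[CH2:6]=[C:4](Cl)C=O` is an alkene whose C4 carries both a chlorine and an aldehyde group, while C6 is a plain methylene end. With labels the whole step is `C[C:5]1=[CH:2][CH:1]=[CH:9]C1.O=C[C:4](Cl)=[CH2:6]>>C[C@:5]12C[C@H:9]([CH:1]=[CH:2]1)[C@:4](Cl)(C=O)[CH2:6]2`.

Two new bonds are drawn in the product. C5-C6 forms, joining the methyl-bearing carbon to the methylene end, and C9-C4 forms, joining the unsubstituted diene end to the carbon with chlorine and aldehyde. C5-C2 and C1-C9 each drop to a single bond, C2-C1 rises to a double bond, and C6-C4 drops to a single bond. The product `C[C@@:5]12[CH:2]=[CH:1][C@@H:9](C1)[C@:4](Cl)(C=O)[CH2:6]2` is a bridged bicycle in which C5 and C4 have both become carbons with four non-hydrogen neighbours. At the saddle point the reacting atoms form a ring of six atoms, and the located approach is endo with the alkene partner s-cis.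

How high is the climb to that saddle point, and how does the number depend on the level named beside it? A word on conventions comes before any value: energies are given in electronic energy at B3LYP-D3(BJ)/def2-SVP in the gas phase, unless something else is named, and a barrier is counted from the separated molecules. The saddle point and the minima on both sides were optimised at B3LYP-D3(BJ)/def2-SVP, and every other level is a single point on those geometries.

At the geometry's own level the calculation finds a barrier of 4.8 kcal/mol in electronic energy above the separated molecules at B3LYP-D3(BJ)/def2-SVP in the gas phase. The product side comes with a reaction energy of -28.1 kcal/mol in electronic energy between the separate, relaxed molecules of the two sides at B3LYP-D3(BJ)/def2-SVP in the gas phase.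

What comes out when the same basis set is kept? On the same geometries the result is a barrier of 15.7 kcal/mol in electronic energy above the separated molecules at B3LYP/def2-SVP//B3LYP-D3(BJ)/def2-SVP in the gas phase. Against the starting value, in electronic energy in the gas phase, the change from B3LYP-D3(BJ)/def2-SVP to B3LYP/def2-SVP//B3LYP-D3(BJ)/def2-SVP raises the barrier, counted from the separated molecules, by 10.9 kcal/mol.

Next comes the other basis set, where the step has a barrier of 8.7 kcal/mol in electronic energy above the separated molecules at B3LYP-D3(BJ)/def2-TZVP//B3LYP-D3(BJ)/def2-SVP in the gas phase. Here in electronic energy in the gas phase, the change from B3LYP-D3(BJ)/def2-SVP to B3LYP-D3(BJ)/def2-TZVP//B3LYP-D3(BJ)/def2-SVP raises the barrier, counted from the separated molecules, by 3.9 kcal/mol.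

Two further levels remain. One of them returns a barrier of 10.5 kcal/mol in electronic energy above the separated molecules at M06-2X/def2-TZVP//B3LYP-D3(BJ)/def2-SVP in the gas phase, and in electronic energy in the gas phase, the change from B3LYP-D3(BJ)/def2-SVP to M06-2X/def2-TZVP//B3LYP-D3(BJ)/def2-SVP raises the barrier, counted from the separated molecules, by 5.7 kcal/mol. Its product side shows a reaction energy of -27.8 kcal/mol in electronic energy between the separate, relaxed molecules of the two sides at M06-2X/def2-TZVP//B3LYP-D3(BJ)/def2-SVP in the gas phase. For the remaining level, in electronic energy in the gas phase, the change from B3LYP-D3(BJ)/def2-SVP to ωB97X-D/6-311+G(d,p)//B3LYP-D3(BJ)/def2-SVP raises the barrier, counted from the separated molecules, by 5.6 kcal/mol.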